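Which bonds change in the step `C[C:9](=O)[O:6]/[CH:2]=[N:7]/c1cc(F)cc(F)c1>>C[C:9](=O)[N:7](c1cc(F)cc(F)c1)[CH:2]=[O:6]`, and what sits at the reacting atoms on each side? The step drawn here, read from left to right, is a Mumm rearrangement. N7-C9 forms. O6-C9 breaks. C9 passes from O6 to N7. In the reactant `C[C:9](=O)[O:6]/[CH:2]=[N:7]/c1cc(F)cc(F)c1`, C9 is the carbonyl carbon of an acetyl group, bearing a methyl group and a carbonyl oxygen, and it is bonded through O6 to C2. C2 carries one hydrogen and stands in a double bond to N7. N7 bears a phenyl ring with two fluorine atoms, each meta to the ring carbon bonded to N7. Neither side of the step bears a formal charge. In the product `C[C:9](=O)[N:7]([CH:2]=[O:6])c1cc(F)cc(F)c1`, N7 has three carbon partners: C9 of the acetyl group, C2, and that ring carbon. C2 is a formyl carbon, bonded to hydrogen, N7 and O6, and O6 is the oxygen of this formyl group. C2-O6 rises to a double bond. C2-N7 drops to a single bond.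

Reaction energies are differences between the reactant and the product, each at its lowest located minimum; both levels are run on one set of geometries, from B3LYP-D3(BJ)/def2-SVP; the comparison is of electronic energies in the gas phase. This step's reaction energy is -15.2 kcal/mol at B3LYP-D3(BJ)/def2-SVP and -13.4 kcal/mol at B3LYP-D3(BJ)/def2-TZVP; the shift is +1.8 kcal/mol. In this class, with 147 steps counted, shifts run from +1.2 kcal/mol to +2.8 kcal/mol in eight cases of ten, with a median of +2.1 kcal/mol; among those counted, this step lies inside that span. With a further step of this class in hand, add 2.1 kcal/mol to its reaction energy at B3LYP-D3(BJ)/def2-SVP to estimate the one at B3LYP-D3(BJ)/def2-TZVP, with a margin of 0.9 kcal/mol, as far as that span reaches from the median; the margin is on the shift between the two levels alone, not on how accurate either level is. For this step the rule yields -15.2 kcal/mol plus 2.1 kcal/mol, that is -13.1 kcal/mol; the value computed at B3LYP-D3(BJ)/def2-TZVP is -13.4 kcal/mol; the difference, 0.3 kcal/mol, is inside the margin.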